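Through which transition state, and over what barrier, does the step `Fc1c(F)c(F)c(C[C:1]#[CH:8])c(F)c1F.C[B:3](Cl)[Cl:4]>>C[B:3](Cl)/[C:1](Cc1c(F)c(F)c(F)c(F)c1F)=[CH:8]\[Cl:4]` run?

The bonds C1-B3 and C8-Cl4 form, B3-Cl4 breaks, and C1-C8 drops to a double bond. As drawn, from left to right, this step is a haloboration of an alkyne, boron and the halogen adding to one side over four centres. Partner A is `[CH:8]#[C:1]Cc1c(F)c(F)c(F)c(F)c1F`, which bears C1 and C8, and partner B is `C[B:3](Cl)[Cl:4]`, which bears B3 and Cl4. In partner A, C1 carries a methylene group that leads to a benzene ring bearing five fluorine atoms, and C8 carries a hydrogen atom. In partner B, B3 carries a methyl group and a second chlorine atom besides Cl4. Open at this stage: how long are the three bonds at the saddle point, how far has each come, which partner gives electrons, and what does the climb cost?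

The optimised saddle point has a single imaginary frequency of 270i cm-1 and 1.73 Å for C1-B3 and 2.43 Å for C8-Cl4 and 1.96 Å for B3-Cl4 at the transition state. How far has each bond come? By bond order is meant the Wiberg bond order in the IAO basis, by charge the IAO charge, at B3LYP-D3(BJ)/def2-SVP. Taking the two new bonds in turn, C1-B3 stands at 64% of its change in bond order at the transition state, while C8-Cl4 stands at 24% of its change in bond order. For the bond that breaks, B3-Cl4 stands at 36% of its change in bond order. In what sequence do they change? Along the path C1-B3 changes before C8-Cl4, and along the path C8-Cl4 and B3-Cl4 change together. Along the path the bonds change in one stage. Where between reactant and product does this point lie? The saddle point is central, and on average the three forming and breaking bonds stand at 41% of their change in bond order at the transition state.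

Which partner gives electrons? Partner A has given up 0.29 e of charge at the transition state, and partner B has taken up 0.29 e of charge at the transition state. Across the frontier orbitals, the gap from the HOMO of partner A to the LUMO of partner B at B3LYP-D3(BJ)/def2-SVP, 6.2 eV, is smaller than the gap from the HOMO of partner B to the LUMO of partner A at B3LYP-D3(BJ)/def2-SVP, 7.3 eV.

Now the energies. The setting, unless another is named: electronic energy, ωB97M-V/def2-TZVP//B3LYP-D3(BJ)/def2-SVP, the gas phase, with a barrier measured from the separated molecules. How high is the barrier? The calculation gives a barrier of 18.5 kcal/mol in electronic energy above the separated molecules at ωB97M-V/def2-TZVP//B3LYP-D3(BJ)/def2-SVP in the gas phase. What does it cost to bend each partner into shape, and what comes back from their contact? The electronic distortion energy of partner B at B3LYP-D3(BJ)/def2-SVP in the gas phase, 27.7 kcal/mol, is larger than that of partner A, 16.3 kcal/mol. In the calculation, the 16.3 kcal/mol of electronic energy to distort partner A, the 27.7 kcal/mol of electronic energy to distort partner B and the electronic interaction energy of -30.5 kcal/mol between them add up to the barrier of 13.5 kcal/mol in electronic energy above the separated molecules at B3LYP-D3(BJ)/def2-SVP in the gas phase. Where does the step end? For the whole step, the computed result is a reaction energy that comes to -14.9 kcal/mol in electronic energy between the separate, relaxed molecules of the two sides at ωB97M-V/def2-TZVP//B3LYP-D3(BJ)/def2-SVP in the gas phase.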